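What the forecaster could see were the structures, the bonds that change, the level and the medium; no number of the calculation lay before it. The step is drawn as `C[C:8](=O)[O:9]/[CH:6]=[CH:2]\[C:1](c1ccccc1)=[O:3]>>C[C:8](=O)[O:3]/[C:1](c1ccccc1)=[CH:2]\[CH:6]=[O:9]`. The step drawn here, read from left to right, is a 1,5-shift of an acyl group between the two oxygens of an enol ester of a 1,3-dicarbonyl compound.

In the reactant the acetyl carbon C8 is bonded to O9, and O9 sits on C6, one end of a carbon-carbon double bond to C2. C2 is joined to C1, which carries the phenyl group and the ketone oxygen O3. In the product C8 is bonded to O3, and O9 is the aldehyde oxygen on C6. The methyl group stays on C8, and the phenyl group stays on C1. The O3-C8 bond forms and the O9-C8 bond breaks. C1-C2 rises to a double bond and C6-O9 rises to a double bond, while O3-C1 drops to a single bond and C2-C6 drops to a single bond.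

From these drawings one would expect a concerted migration, with C8 caught between the two oxygens in a pseudo-tetrahedral arrangement. The forecaster reasoned that the barrier would be eased by the nucleophilic oxygen O3 being held close to the electrophilic carbon C8. The forecaster expected a price as well: C8 would have to lose its planarity, and partial negative charge would have to sit on both oxygens at once. The forecaster judged that the exchange of groups across the backbone would be close to thermoneutral. With such a balance the transition state should be close to symmetric. The forecaster concluded that the transition state would be central on the path, with the two reacting carbon-oxygen distances close to each other. The barrier would come from the balance of that ease and that price, and the forecaster guessed a figure for it.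

The geometry comes first, at the carbon that moves. The calculation starts from an O9-C8 distance of 1.40 Å at the reactant end of the path. The optimised transition state has an O9-C8 distance of 1.76 Å at the transition state, and the forecast of 1.92 Å for O9-C8 was 0.16 Å too long. On the side of the ketone oxygen, the same structure has an O3-C8 distance of 1.76 Å, and the forecast of 1.98 Å for O3-C8 was 0.22 Å too long. O3-C8 at the transition state, 1.76 Å, and O9-C8, 1.76 Å, are about the same. The path ends with an O3-C8 distance of 1.39 Å at the product end of the path.

Energies are the next question. What follows is electronic energy at ωB97M-V/def2-TZVP on geometries from B3LYP-D3(BJ)/def2-SVP in the gas phase wherever nothing else is named, with each barrier counted from the reactant at its lowest located minimum. For this step, the path has a single stage. The balance of the two sides is a 2.3 kcal/mol reaction energy in electronic energy between the separate, relaxed molecules of the two sides at ωB97M-V/def2-TZVP//B3LYP-D3(BJ)/def2-SVP in the gas phase. The climb to the saddle point comes to a barrier of 16.0 kcal/mol in electronic energy above the reactant at its lowest located minimum at ωB97M-V/def2-TZVP//B3LYP-D3(BJ)/def2-SVP in the gas phase. The blind forecast of 27.0 kcal/mol for the barrier in electronic energy above the reactant at its lowest located minimum at ωB97M-V/def2-TZVP//B3LYP-D3(BJ)/def2-SVP in the gas phase was 11.0 kcal/mol too high.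

Two further measures describe the saddle point. The bond orders are of Wiberg's kind, in the IAO basis and the charges are IAO charges, at B3LYP-D3(BJ)/def2-SVP. Around the acetyl carbon the calculation has an O3-C8 bond order of 0.46 at the transition state and an O9-C8 bond order of 0.45. In the carbon chain the same structure carries a C1-C2 bond order of 1.32 and a C2-C6 bond order of 1.40. At the two carbonyl ends it carries an O3-C1 bond order of 1.39 and a C6-O9 bond order of 1.43. For the ketone oxygen the path pairs O3 with a charge of -0.45 e at the reactant end of the path with O3 with a charge of -0.40 e at the transition state. The enol oxygen appears as O9 with a charge of -0.32 e at the reactant end of the path and O9 with a charge of -0.38 e at the transition state. The acetyl carbon appears as C8 with a charge of 0.55 e at the reactant end of the path and C8 with a charge of 0.55 e at the transition state.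

Bond by bond, O3-C8 has made 47% of its change in bond order, and O9-C8 has made 53% of its change in bond order. On average the two forming and breaking bonds stand at 50% of their change in bond order, with a synchronicity of 0.94 at the transition state. As for the position along the path, the blind forecast that the transition state would be central holds: this is a central transition state.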